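Notes to self on the step `C=[C:5]([N:8]=[C:6](N)N)[NH:4]C>>C=[C:5]=[N:8][C:6](N)(N)[NH:4]C`. Start with what the drawing shows. C5 is the carbon at the inner end of a terminal methylene double bond, and it carries two nitrogens: N4, which has one hydrogen and one methyl group, and N8. N8 is doubly bonded to C6, and C6 holds two amino groups. The chain N4, C5, N8, C6 is therefore already connected by three bonds in `C=C(N=C(N)N)NC`.

In the product `C=[C:5]=[N:8][C:6](N)(N)[NH:4]C` the methylamino nitrogen has moved. N4-C6 forms and N4-C5 breaks. C6-N8 drops to a single bond, and C5-N8 rises to a double bond. C6 ends up with four single bonds, three of them to amino-type nitrogens, and C5 ends up with a double bond on each side. At the saddle point the reacting atoms N4, C5, N8 and C6 form a ring of four atoms.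

The saddle point and the minima on both sides were optimised at B3LYP-D3(BJ)/def2-SVP; every other level here is a single point on those structures. Convention for the energies: unless something else is named, an energy here is an electronic energy at B3LYP-D3(BJ)/def2-SVP in the gas phase, and a barrier is counted from the minimum at the reactant end of the path.

How high is the climb at the level of the geometries? The calculation gives a barrier in electronic energy above the minimum at the reactant end of the path at B3LYP-D3(BJ)/def2-SVP in the gas phase that comes to 59.7 kcal/mol. And where does the product end sit? The calculation gives a 28.7 kcal/mol reaction energy in electronic energy between the minima at the two ends of the path at B3LYP-D3(BJ)/def2-SVP in the gas phase.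

What happens when the dispersion term is left off? The calculation then gives a barrier in electronic energy above the minimum at the reactant end of the path at B3LYP/def2-SVP//B3LYP-D3(BJ)/def2-SVP in the gas phase that comes to 60.4 kcal/mol. Across the path it gives a 28.6 kcal/mol reaction energy in electronic energy between the minima at the two ends of the path at B3LYP/def2-SVP//B3LYP-D3(BJ)/def2-SVP in the gas phase. For the term itself: at B3LYP-D3(BJ)/def2-SVP, in electronic energy, the D3(BJ) dispersion term moves the barrier, counted from the minimum at the reactant end of the path, by 0.7 kcal/mol, which counts as about the same.

Next level in line, what does it give? The calculation gives a barrier in electronic energy above the minimum at the reactant end of the path at ωB97M-V/def2-TZVP//B3LYP-D3(BJ)/def2-SVP in the gas phase that comes to 56.2 kcal/mol. For the two ends it gives a 24.7 kcal/mol reaction energy in electronic energy between the minima at the two ends of the path at ωB97M-V/def2-TZVP//B3LYP-D3(BJ)/def2-SVP in the gas phase. How does the barrier move against the level of the geometries? In the calculation, going from B3LYP-D3(BJ)/def2-SVP to ωB97M-V/def2-TZVP//B3LYP-D3(BJ)/def2-SVP, in electronic energy in the gas phase, lowers the barrier, counted from the minimum at the reactant end of the path, by 3.6 kcal/mol.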